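On the left of `CN(C)C(=O)[CH2:8][CH2:9][N+:2](C)(C)[O-:6]>>CN(C)C(=O)[CH:8]=[CH2:9].C[N:2](C)[OH:6]`, C8 carries H8 and a dimethylamide group, and its neighbour C9 carries the positively charged nitrogen N2. As drawn, from left to right, this step is a Cope elimination. Beyond C9, N2 bears two methyl groups and O6, and O6 is drawn with a formal negative charge. The single reactant `CN(C)C(=O)[CH2:8][CH2:9][N+:2](C)(C)[O-:6]` is therefore an amine oxide with both formal charges in one molecule and no net charge. C8 and C9 are both methylene carbons in this drawing, linked by a single bond. The right side holds two separate molecules, each drawn without formal charges. One is `[CH2:9]=[CH:8]C(=O)N(C)C`, the dimethylamide of acrylic acid, in which C8 bears one hydrogen and the dimethylamide group, and C9 is a terminal methylene carbon. The other is `C[N:2](C)[OH:6]`, a hydroxylamine in which N2 bears two methyl groups and O6, and O6 bears the former H8. The new bond on the product side is H8-O6. The bonds that are gone are H8-C8 and C9-N2, and they start from neighbouring carbons. The C8-C9 bond rises to a double bond. Only the level of the energy changes: the geometries are those of B3LYP-D3(BJ)/def2-SVP; electronic energies in the gas phase are used throughout; reaction energies are differences between the separate, relaxed molecules of the two sides. This step's reaction energy is 10.7 kcal/mol at B3LYP-D3(BJ)/def2-SVP and 8.3 kcal/mol at B3LYP-D3(BJ)/def2-TZVP, a shift of -2.4 kcal/mol. In this class, with 61 steps counted, shifts run from -4.3 kcal/mol to -2.0 kcal/mol in eight cases of ten, with a median of -3.0 kcal/mol; among those counted, this step lies inside that span. For a further step in this class, the reaction energy at B3LYP-D3(BJ)/def2-TZVP is estimated as the one at B3LYP-D3(BJ)/def2-SVP less 3.0 kcal/mol, give or take 1.3 kcal/mol (how far the span above reaches from its median); it is the shift's spread that the margin measures: how near either level comes to the true value is another matter. Applied to this step, the rule turns 10.7 kcal/mol into 7.7 kcal/mol (less 3.0 kcal/mol), where B3LYP-D3(BJ)/def2-TZVP gives 8.3 kcal/mol; 0.6 kcal/mol apart, inside the margin.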